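Let us put the step on the board: `CC(C)[n:9]1[n:6][cH:8][n:3][n:5]1>>CC(C)[N-:9][N+:6]#[CH:8].[N:3]#[N:5]`. The step drawn here, read from left to right, is a loss of dinitrogen from a 2-substituted tetrazole to a nitrile imine.

The forecaster reasoned that this ring would be costly to open. We can read the drawing alongside that thought. `CC(C)[n:9]1[n:6][cH:8][n:3][n:5]1` is a five-membered ring of one carbon and four nitrogens, and the isopropyl group stands on N9. N9 is joined to N6 and N5, while C8 sits between N6 and N3. Two bonds break, C8-N3 and N9-N5. The fragments are `N#N` and `[CH:8]#[N+:6][N-:9]C(C)C`, which keeps the isopropyl group on N9.

The forecaster reasoned that the barrier would have to pay for the stabilization of the ring and for stretching two sigma bonds at once. It expected the forming triple bonds to repay only part of that cost at the saddle point. The forecaster judged the products a very stable small molecule and a high-energy dipole, and it concluded that the electronic reaction would be endothermic. The release of a gas molecule should soften the cost in free energy, and the isopropyl group should help the developing anionic nitrogen only mildly. Nothing on C8 should offer extra help to the forming nitrilium carbon. The forecaster concluded with one figure for the free-energy barrier.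

For the geometry, the forecaster mistook C8-N3 for the weaker bond, though the nitrogen-nitrogen bond is the weaker of the two, and expected C8-N3 to break ahead and to stretch well beyond its ring value; it expected N9-N5 to lag somewhat. An electronically uphill step with both ring bonds stretched and the new triple bonds largely developed should put the saddle point on the product side.

Now we turn to the calculation, and we fix our terms: unless something else is named, barriers are counted from the minimum at the reactant end of the path and given in free energy (harmonic, 1 atm), in the gas phase, at ωB97M-V/def2-TZVP//B3LYP-D3(BJ)/def2-SVP. The calculation gives a barrier of 48.1 kcal/mol in free energy (harmonic, 1 atm) above the minimum at the reactant end of the path at ωB97M-V/def2-TZVP//B3LYP-D3(BJ)/def2-SVP in the gas phase. The blind forecast of 41.0 kcal/mol for the barrier in free energy (harmonic, 1 atm) above the minimum at the reactant end of the path at ωB97M-V/def2-TZVP//B3LYP-D3(BJ)/def2-SVP in the gas phase lies 7.1 kcal/mol under the calculated value. The balance of the whole step comes to a 16.9 kcal/mol reaction energy in free energy (harmonic, 1 atm) between the minima at the two ends of the path at ωB97M-V/def2-TZVP//B3LYP-D3(BJ)/def2-SVP in the gas phase.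

That settles the energies. Let us walk up to the saddle point itself and look at the two bonds that break. For the carbon-nitrogen bond, the optimised structures give a C8-N3 distance of 1.35 Å at the reactant end of the path and a C8-N3 distance of 1.80 Å at the transition state. The forecast of 2.10 Å for C8-N3 is 0.30 Å longer than the calculated value. Across the ring, the nitrogen-nitrogen bond shows an N9-N5 distance of 1.33 Å at the reactant end of the path and an N9-N5 distance of 2.22 Å at the transition state. For this second distance, the forecast of 1.95 Å for N9-N5 is 0.27 Å shorter than the calculated value.

Lengths are one measure, and we also want to know how far each bond has come. We agree on the scale here: bond orders are Wiberg bond orders in the IAO basis and charges are IAO charges, at B3LYP-D3(BJ)/def2-SVP. On the board we write C8-N3 with a bond order of 0.53 at the transition state and N9-N5 with a bond order of 0.30. The other three ring bonds are C8-N6 with a bond order of 1.89, N5-N3 with a bond order of 2.54 and N6-N9 with a bond order of 1.49. C8-N3 has covered 62% of the way to its product bond order. In the same way, N9-N5 has covered 77% of the way to its product bond order. The forecast that C8-N3 would break ahead of N9-N5 does not hold. On average the two breaking bonds stand at 70% of their change in bond order. As to where the saddle point lies on the path, the blind forecast that the transition state would be late holds: this is a late transition state.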